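A forecaster who sees only the drawn structures, the list of bonds that change and the level of theory has connectivity and formal charges to work with, and no energy, length or bond order. The reaction is `C[C:5](C)=[N+:1]=[CH-:6].C[CH:3]=O>>C[C:3](=O)[C:5](C)(C)[N:1]=[CH2:6]`, and partner A is `[CH-:6]=[N+:1]=[C:5](C)C`, which bears N1, C5 and C6, and partner B is `C[CH:3]=O`, which bears C3 and H3. As drawn, C6 carries a formal negative charge and N1 a formal positive one, C5 bears two methyl groups, and C3 is the carbonyl carbon that holds H3. C5-C3 forms, C6-H3 forms and C3-H3 breaks, and the carbonyl group is still there in the product `C=NC(C)(C)C(C)=O`.

The forecaster mistook C5 for the carbene-like carbon, which in this nitrile ylide is C6, and reasoned that C5 would act as a nucleophilic carbon attacking C3. It reasoned that H3 would migrate to C6 in the same event. The forecaster thought that the two methyl groups on C5 would make that carbon more nucleophilic, but that they would also hamper its approach to C3. The new carbon-carbon bond was therefore expected to be long at the saddle point, with the two carbons still outside bonding range. The forecaster argued that hydrogen migration and carbon-carbon bond formation would run side by side, so that the transition state should be central. The formyl carbon-hydrogen bond was expected to be clearly stretched there but not yet broken. The forecaster judged that giving up a strong formyl carbon-hydrogen bond while making such a bond would cost a real barrier above the encounter complex.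

The optimised saddle point comes with a single imaginary frequency of 902i cm-1. Of the three changing bonds, the carbon-carbon contact is taken up at the start: the geometry shows C5-C3 measuring 2.18 Å at the transition state, against C5-C3 measuring 1.55 Å at the product end of the path. On that distance, the blind forecast of 2.20 Å for C5-C3 at the transition state was 0.02 Å too long, which counts as a hit. The bond that holds the migrating hydrogen begins as C3-H3 measuring 1.12 Å at the reactant end of the path, and the saddle point has C3-H3 measuring 1.26 Å at the transition state. The forecast of 1.30 Å for C3-H3 was 0.04 Å too long, which counts as a hit. The receiving end of the transfer appears as C6-H3 measuring 1.57 Å.

How far the bonds have come is a question of bond orders, and here by bond order is meant the Wiberg bond order in the IAO basis, by charge the IAO charge, at B3LYP-D3(BJ)/def2-SVP. In these terms C5-C3 has made 36% of its change in bond order at the transition state, C6-H3 has made 34% of its change in bond order and C3-H3 has made 32% of its change in bond order. Over the set, the three forming and breaking bonds have made 34% of their change in bond order on average, and the calculation assigns a synchronicity of 0.97 at the transition state. As to where the saddle point lies on the path, the blind forecast that the transition state would be central does not hold: the transition state is early.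

There remains the height of the climb. For the energies, barriers are counted from the complex of the two partners; unless something else is named they are given in electronic energy, in the gas phase, at ωB97M-V/def2-TZVP//B3LYP-D3(BJ)/def2-SVP. The product side is marked by a reaction energy of -45.8 kcal/mol in electronic energy between the minima at the two ends of the path at ωB97M-V/def2-TZVP//B3LYP-D3(BJ)/def2-SVP in the gas phase. The geometry level itself yields a barrier of 25.5 kcal/mol in electronic energy above the complex of the two partners at B3LYP-D3(BJ)/def2-SVP in the gas phase. A second functional on the same geometries returns a barrier of 28.8 kcal/mol in electronic energy above the complex of the two partners at M06-2X/def2-TZVP//B3LYP-D3(BJ)/def2-SVP in the gas phase. The reference value is a barrier of 27.7 kcal/mol in electronic energy above the complex of the two partners at ωB97M-V/def2-TZVP//B3LYP-D3(BJ)/def2-SVP in the gas phase. Against this number, the blind forecast of 22.0 kcal/mol for the barrier in electronic energy above the complex of the two partners at ωB97M-V/def2-TZVP//B3LYP-D3(BJ)/def2-SVP in the gas phase was 5.7 kcal/mol too low.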